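In `[CH:4]#[N+:1][CH2-:8].FC(F)[C:5](C1CC1)=[O:3]>>FC(F)[C@@:5]1(C2CC2)[CH:4]=[N:1][CH2:8][O:3]1`, the bonds to make are C4-C5 and C8-O3. As drawn, from left to right, this step is a 1,3-dipolar cycloaddition of a nitrile ylide to a carbonyl group. The nitrile ylide `[CH:4]#[N+:1][CH2-:8]` is a chain of three heavy atoms: C4 carries one hydrogen and a triple bond to N1, N1 bears a formal plus charge, and C8 is a methylene end with a formal minus charge. The ketone `[O:3]=[C:5](C(F)F)C1CC1` has its carbonyl carbon C5 double-bonded to O3, and its two other substituents are a difluoromethyl group and a cyclopropyl group. The new bond C4-C5 joins the hydrogen-bearing end of the ylide to the carbonyl carbon, and the new bond C8-O3 joins the methylene end to the carbonyl oxygen. No bond is gone outright. C5-O3 drops to a single bond. The carbon-nitrogen triple bond of the ylide becomes a double bond in the product, and both formal charges are gone. The product `FC(F)[C@@:5]1(C2CC2)[CH:4]=[N:1][CH2:8][O:3]1` is neutral, and its new five-membered ring consists of C5, C4, N1, C8 and O3. C5 has three neighbours in the ketone and four in the product. These four are all different, which makes C5 a stereocentre, and the product is drawn as one mirror form. Each reaction energy is taken between the separate, relaxed molecules of the two sides; all energies are electronic energies in the gas phase; the geometries come from B3LYP-D3(BJ)/def2-SVP and stay the same at both levels. From B3LYP-D3(BJ)/def2-SVP to B3LYP-D3(BJ)/def2-TZVP this step's reaction energy goes from -55.2 kcal/mol to -49.2 kcal/mol; that is a shift of +6.0 kcal/mol. Among the 51 steps counted for this class, the shift has its median at +4.8 kcal/mol; +3.8 kcal/mol to +7.0 kcal/mol holds eight of ten; this step, one of those counted, lies inside that span. For a further step of this class, add 4.8 kcal/mol to its reaction energy at B3LYP-D3(BJ)/def2-SVP to estimate the one at B3LYP-D3(BJ)/def2-TZVP, give or take 2.2 kcal/mol, that span's farthest reach from its median; the margin is on the shift between the two levels alone, not on how accurate either level is. For this step the rule yields -55.2 kcal/mol plus 4.8 kcal/mol, that is -50.4 kcal/mol, where B3LYP-D3(BJ)/def2-TZVP gives -49.2 kcal/mol; the difference, 1.2 kcal/mol, is inside the margin. On the same geometries the more reliable ωB97M-V/def2-TZVP gives this step a reaction energy of -60.7 kcal/mol.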